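At the reactant end of the path two molecules lie side by side with every bond as drawn: `N=[C:9]=[CH2:8]` and `C=[CH:5][C:7]#[CH:3]`. In one of them C9 is the middle carbon, held between nitrogen and the methylene carbon C8. In the other, C5 carries the hydrogen H5 and is joined to C7, and C7 is joined by a triple bond to the terminal carbon C3.

The product is `[H]/N=[C:9](/[CH:3]=[C:7]=[C:5]=C)[CH3:8]`. Reading it against the two reactants tells which bonds must change. C9-C3 forms and links the two molecules. C8-H5 forms, so the methylene end becomes a methyl group. C5-H5 breaks. C8-C9 drops to a single bond. C7-C5 rises to a double bond, and the triple bond C3-C7 is drawn as a double bond in the product, so a chain of cumulated double bonds runs out from C3.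

The six reacting atoms C9, C3, C7, C5, H5 and C8 close a ring of six at the transition state. What is open? Where do the atoms stand at the start of the stretch in which the bonds change, and what is the energy there? How high is the barrier? Where on the path does the transition state lie? Do the carbon-carbon bond and the carbon-hydrogen bond that is given up change together or one after the other? And where do the atoms stand close to the product end?

Two conventions come in ahead of any value. For the energies, energies are given in electronic energy at B3LYP-D3(BJ)/def2-SVP in the gas phase, unless something else is named, and a barrier is counted from the complex of the two partners. For the bonds, the bond orders are of Wiberg's kind, in the IAO basis.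

Now the start of the stretch. The things to look at are the two gaps that have to close, from C8 to H5 and from C9 to C3, and the bond that still holds H5 on C5. In the calculation, 1% into the stretch of the path in which the bonds change, the electronic energy at B3LYP-D3(BJ)/def2-SVP in the gas phase stands at 21.9 kcal/mol above the complex of the two partners; C8-H5 is 1.96 Å long (bond order 0.05), C9-C3 is 2.54 Å long (0.04), C5-H5 is 1.09 Å long (0.86).

The next question is the height of the top. The computed path passes over a barrier in electronic energy above the complex of the two partners at B3LYP-D3(BJ)/def2-SVP in the gas phase that comes to 41.0 kcal/mol. An energy taken on the same geometries with a second method yields a barrier in electronic energy above the complex of the two partners at ωB97M-V/def2-TZVP//B3LYP-D3(BJ)/def2-SVP in the gas phase that comes to 48.2 kcal/mol.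

Where does this top lie? On the scale of the bond changes, the transition state lies at 49% of the stretch of the path in which the bonds change.

Then the sequence. The hydrogen leaves C5 while the two molecules are being joined at C9 and C3, and the question is how these two events are placed against each other. According to the bond orders, along the path C9-C3 and C5-H5 change together.

What remains is the product end. Look at the same three contacts again: the methyl hydrogen on C8, the link between C9 and C3, and the distance from H5 to the carbon it left. Here 95% into the stretch of the path in which the bonds change, the electronic energy at B3LYP-D3(BJ)/def2-SVP in the gas phase stands at 7.7 kcal/mol below the complex of the two partners; C8-H5 is 1.09 Å long (bond order 0.91), C9-C3 is 1.62 Å long (0.96), C5-H5 is 1.89 Å long (0.04).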